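`C[C:9]#[C:1]C.c1cc(O[BH:7]Oc2ccoc2)co1`

Each carbon of the triple bond, C9 and C1, carries one methyl group, and the two ends of this alkyne are alike as drawn. On the other side of the encounter stands boron, B7, which bears the hydrogen H7 and two furanyloxy groups, each joined to boron through an oxygen atom. The reaction as drawn is `C[C:9]#[C:1]C.c1cc(O[BH:7]Oc2ccoc2)co1>>C/[C:9](=[CH:1]\C)[B:7](Oc1ccoc1)Oc1ccoc1`. The step drawn here, read from left to right, is a hydroboration of an alkyne by a free monomeric borane, boron and hydrogen adding to one side over four centres. Each furan ring has five members, one of them an oxygen atom. The oxygen outside the ring stands on a ring carbon that is separated from the ring oxygen by one further ring carbon. The two furanyloxy groups are alike as drawn, and each species is neutral. The left side holds two molecules, the alkyne and the borane; the right side holds one, an alkenylboron compound. Two bonds are new on the product side: C9-B7 and C1-H7. One bond is gone: B7-H7, as H7 passes from B7 to C1. C9-C1 is a triple bond in the alkyne and is drawn as a double bond in the product. In the product, C9 bears its methyl group and B7, and C1 bears its methyl group and the former H7. Across the drawn double bond, B7 and H7 stand cis to each other, as do the two methyl groups. B7 is bound to three atoms on each side: H7 and two oxygen atoms on the left, C9 and two oxygen atoms on the right. Reaction energies are differences between the separate, relaxed molecules of the two sides; the comparison is of electronic energies in the gas phase; only the level of the energy changes: the geometries are those of B3LYP-D3(BJ)/def2-SVP. This step's reaction energy reads -38.0 kcal/mol at B3LYP/def2-SVP and -45.7 kcal/mol at B3LYP-D3(BJ)/def2-SVP: a shift of -7.7 kcal/mol. Over 104 counted steps of this class, the median shift is -5.3 kcal/mol and eight of ten fall between -8.0 kcal/mol and -4.2 kcal/mol; among those counted, this step lies inside that span. For a further step in this class, the reaction energy at B3LYP-D3(BJ)/def2-SVP is estimated as the one at B3LYP/def2-SVP less 5.3 kcal/mol, with a margin of 2.7 kcal/mol (how far the span above reaches from its median); that margin is on the change of level alone. Applied to this step, the rule turns -38.0 kcal/mol into -43.3 kcal/mol (less 5.3 kcal/mol), where B3LYP-D3(BJ)/def2-SVP gives -45.7 kcal/mol; 2.4 kcal/mol apart, inside the margin.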